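You begin with the bonds to be made and broken, and for those you need the drawing in front of you: `CC[N+:3](=[CH2:1])[O-:6].O=C(C(F)(F)F)[CH:7]=[CH2:4]>>CC[N:3]1[CH2:1][C@@H:7](C(=O)C(F)(F)F)[CH2:4][O:6]1`. As drawn, from left to right, this step is a 1,3-dipolar cycloaddition of a nitrone to an alkene. What has to be made? Two bonds form, C1-C7 and O6-C4. What is lost? No atom leaves its partner altogether: C1-N3 drops to a single bond, and C7-C4 drops to a single bond. Now look at what each molecule brings. On the left you have the nitrone `[CH2:1]=[N+:3]([O-:6])CC`. Its C1 is a methylene end, double-bonded to N3; N3 carries the positive formal charge and an ethyl group, and O6, bonded to N3, carries the negative formal charge. Beside it stands the alkene `[CH2:4]=[CH:7]C(=O)C(F)(F)F`. Its C4 is a methylene end, and C7 holds one hydrogen and the trifluoroacetyl group. And the right side? You get one molecule, `CC[N:3]1[CH2:1][C@@H:7](C(=O)C(F)(F)F)[CH2:4][O:6]1`, with a saturated five-membered ring that runs N3, C1, C7, C4, O6 and closes back on N3. It carries no formal charges. C7 is the one stereocentre drawn in this product.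

The energies are electronic, in the gas phase; a reaction energy is the difference between the separate, relaxed molecules of the two sides; only the level of the energy changes: the geometries are those of B3LYP-D3(BJ)/def2-SVP. For this step the calculation gives a reaction energy of -23.0 kcal/mol at B3LYP/def2-SVP and of -29.3 kcal/mol at B3LYP-D3(BJ)/def2-SVP: the reaction energy shifts by -6.3 kcal/mol. For this class (482 counted steps), the same change of level shifts the reaction energy by -7.4 kcal/mol in the median, by -9.0 kcal/mol to -6.1 kcal/mol in eight of ten; this step, one of those counted, lies inside that span. With a further step of this class in hand, the estimate of the reaction energy at B3LYP-D3(BJ)/def2-SVP is the value at B3LYP/def2-SVP less 7.4 kcal/mol, with a margin of 1.6 kcal/mol (how far the span above reaches from its median); the margin is on the shift between the two levels alone, not on how accurate either level is. Applied to this step, the rule turns -23.0 kcal/mol into -30.4 kcal/mol (less 7.4 kcal/mol), where B3LYP-D3(BJ)/def2-SVP gives -29.3 kcal/mol; the difference, 1.1 kcal/mol, is inside the margin.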